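Imagine you are handed only what the forecaster had: the structures, the bonds that change, the level, the medium and the question asked. You get no number from the calculation. Here is the reaction as drawn: `COC(=O)CC[S:8]C.C[CH:6](C)[Cl:5]>>COC(=O)CC[S@+:8](C)[CH:6](C)C.[Cl-:5]`. The step drawn here, read from left to right, is a bimolecular alkylation of a sulfide by an alkyl halide to a sulfonium salt. Partner A is `COC(=O)CC[S:8]C`, which bears S8, and partner B is `C[CH:6](C)[Cl:5]`, which bears Cl5 and C6.

Start by reading the drawing. S8 carries a methyl group and a chain of two methylene carbons that ends in the ester group. C6 carries two methyl groups, a hydrogen and Cl5. Both partners are neutral as drawn, and the products are a sulfonium cation and a chloride anion. S8-C6 forms and C6-Cl5 breaks in this step.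

What can you reason from that alone? The forecaster pictured S8 attacking C6 from the side opposite Cl5. It expected the two methyl groups on C6 to hinder that approach and to raise the barrier. It thought they would also help to carry the positive charge building at C6. The forecaster judged that the ester group two carbons away would dampen S8 only slightly. The forecaster judged chloride a middling leaving group. The forecaster reasoned from all this to a figure for the barrier above the complex of the two partners.

And the lengths? The forecaster reasoned that a large atom like sulfur would leave S8-C6 long at the transition state. It expected C6-Cl5 to be stretched as well, and it guessed a distance for each of the two.

Then there is the look of the transition state. The forecaster argued that neutral partners going to an ion pair would come out roughly thermoneutral in the polar medium. It assumed that bond making and bond breaking would have progressed to comparable degrees. The forecaster concluded that the transition state would be central.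

Now you open the calculation. Its saddle point has a single imaginary frequency of 314i cm-1. Look at the new bond: the path delivers S8-C6 measuring 1.86 Å at the product end of the path. How far out does that bond sit at the saddle point? The optimised structure has S8-C6 measuring 2.67 Å at the transition state; the forecast of 2.50 Å for S8-C6 is 0.17 Å shorter than the calculated value.

Turn to the carbon-chlorine bond, where the path supplies C6-Cl5 measuring 1.87 Å at the reactant end of the path. Beside it stands C6-Cl5 measuring 2.55 Å at the transition state; the forecast of 2.30 Å for C6-Cl5 is 0.25 Å shorter than the calculated value.

How far has each bond come? You need one definition here: the bond orders are of Wiberg's kind, in the IAO basis and the charges are IAO charges, at B3LYP-D3(BJ)/ma-def2-SVP (with p functions on hydrogen). The calculation reports an S8-C6 bond order of 0.29 at the transition state and a C6-Cl5 bond order of 0.33. S8-C6 has made 31% of its change in bond order, and C6-Cl5 has made 65% of its change in bond order. Their progress is thus less even than the forecaster assumed, with bond breaking ahead of bond making. The two forming and breaking bonds have made 48% of their change in bond order on average. The blind forecast that the transition state would be central holds: this is a central transition state.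

Where has the charge gone? Partner A has given up 0.23 e of charge at the transition state, and partner B has taken up 0.23 e of charge at the transition state. On the chlorine you find -0.22 e on Cl5 at the reactant end of the path, then -0.74 e on Cl5 at the transition state.

That leaves the energies, and one convention applies to them: barriers are counted from the complex of the two partners; unless something else is named they are given in free energy (low modes after Grimme, 1 atm), in a conductor-like polarizable continuum model of acetonitrile, at ωB97M-V/def2-TZVP//B3LYP-D3(BJ)/ma-def2-SVP (with p functions on hydrogen); the geometries were optimised in that medium too. Across the step you get a reaction energy of -1.9 kcal/mol in free energy (low modes after Grimme, 1 atm) between the minima at the two ends of the path at ωB97M-V/def2-TZVP//B3LYP-D3(BJ)/ma-def2-SVP (with p functions on hydrogen) in a conductor-like polarizable continuum model of acetonitrile. And how high is the barrier? Keeping the structures of the saddle point and of the minima on both sides as B3LYP-D3(BJ)/ma-def2-SVP (with p functions on hydrogen) gave them, the barrier in free energy (low modes after Grimme, 1 atm) above the complex of the two partners in a conductor-like polarizable continuum model of acetonitrile is 17.1 kcal/mol at B3LYP-D3(BJ)/ma-def2-SVP (with p functions on hydrogen), 26.5 kcal/mol at M06-2X/def2-TZVP, 23.7 kcal/mol at PBE0-D3(BJ)/def2-TZVP, 26.1 kcal/mol at ωB97X-D/def2-TZVP and 25.8 kcal/mol at ωB97M-V/def2-TZVP. The blind forecast of 26.0 kcal/mol for the barrier in free energy (low modes after Grimme, 1 atm) above the complex of the two partners at ωB97M-V/def2-TZVP//B3LYP-D3(BJ)/ma-def2-SVP (with p functions on hydrogen) in a conductor-like polarizable continuum model of acetonitrile lies 0.2 kcal/mol over the calculated value and counts as a hit.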